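`C/[N:1]=[N+:7](\C)[N-:9]c1ccc(F)cc1.Cl[C:2]#[CH:8]>>C[N:1]1[N:7](C)[N:9](c2ccc(F)cc2)[CH:8]=[C:2]1Cl`

`C/[N:1]=[N+:7](\C)[N-:9]C(=O)C(F)(F)F.Cl[C:2]#[CH:8]>>C[N:1]1[N:7](C)[N:9](C(=O)C(F)(F)F)[CH:8]=[C:2]1Cl`

Taken from left to right as drawn, the one reaction is a 1,3-dipolar cycloaddition of an azimine to an alkyne and so is the other.

A single group separates the two drawings: the substituent on N9 is a 4-fluorophenyl ring in the 4-fluorophenyl member and a trifluoroacetyl group in the trifluoroacetyl member. The left-hand side of each reaction holds two molecules. One is the azimine, a chain of three nitrogen atoms, N1, N7 and N9, with a methyl group on N1 and another on N7; N7 carries a formal positive charge, N9 a formal negative charge, and N1-N7 is drawn as a double bond. The other is the alkyne, with chlorine on C2, hydrogen on C8 and a triple bond C2-C8. The right-hand side of each reaction holds one neutral molecule, a five-membered ring of N1, N7, N9, C8 and C2. Two bonds are new there: N1-C2 and N9-C8. N1-N7 drops to a single bond, and C2-C8 drops to a double bond. No link between two atoms is gone. The changed group stands directly on N9, an atom whose bonds change, on both sides of each reaction: N9 is one end of the new bond N9-C8. The 4-fluorophenyl ring is attached to N9 through a ring carbon, with its fluorine para to that carbon. The trifluoroacetyl group is attached through its carbonyl carbon, which bears the trifluoromethyl group.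

At neither level is a structure relaxed again: reactants and products stand as optimised at B3LYP-D3(BJ)/def2-SVP; both reaction energies are defined alike: the difference between the separate, relaxed molecules of the two sides, with the left-hand side subtracted; only the level changes; the reaction energies stay electronic and in the gas phase; which member has the lower, that is the more negative, reaction energy is said only for differences above 1.0 kcal/mol.

The 4-fluorophenyl member has a reaction energy of -60.3 kcal/mol at B3LYP-D3(BJ)/def2-SVP, the trifluoroacetyl member one of -69.6 kcal/mol: a difference of 9.3 kcal/mol, and the trifluoroacetyl member lies lower.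

At B3LYP-D3(BJ)/def2-TZVP the reaction energy of the 4-fluorophenyl member is -52.7 kcal/mol and that of the trifluoroacetyl member -59.1 kcal/mol; the two differ by 6.4 kcal/mol, with the trifluoroacetyl member the lower.

Run the trifluoroacetyl member's reaction forwards and the 4-fluorophenyl member's backwards, on paper: the energy of that exchange is the trifluoroacetyl member's reaction energy less the 4-fluorophenyl member's.

On going from B3LYP-D3(BJ)/def2-SVP to B3LYP-D3(BJ)/def2-TZVP the reaction energy of the 4-fluorophenyl member shifts by +7.6 kcal/mol, the one of the trifluoroacetyl member by +10.5 kcal/mol: the difference goes from -9.3 kcal/mol to -6.4 kcal/mol, a change of 2.9 kcal/mol.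

The count for this class covers 570 pairs built from 377 reactions: 1.1 kcal/mol is the median size of a difference's change, 9.5 kcal/mol that of a reaction energy's shift; in eight pairs out of ten the change is 1.8 kcal/mol or less; 447 pairs can be ranked at B3LYP-D3(BJ)/def2-SVP, and at B3LYP-D3(BJ)/def2-TZVP the ranking is unchanged in 411, reversed in none and lost, as too close, in 36; this pair is part of that count.

For one more pair from the class, no correction is applied: the difference at B3LYP-D3(BJ)/def2-SVP is taken over at B3LYP-D3(BJ)/def2-TZVP, and eight times out of ten that misses by 1.8 kcal/mol or less; of the 447 ranked pairs the ranking survives in 411; the 1.1 kcal/mol of a difference compares with 9.5 kcal/mol for a reaction energy on its own: at least double; agreement between the two settings is counted; the accuracy of either level is a separate matter.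

The rule, applied to this pair, misses by 2.9 kcal/mol, outside the 1.8 kcal/mol allowed; and the trifluoroacetyl member keeps the lower reaction energy from B3LYP-D3(BJ)/def2-SVP to B3LYP-D3(BJ)/def2-TZVP.

How often such an estimate holds was counted on some computed cases of the class; for further cases it may hold less often.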